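`C[Si](C)(C)[N:8]=[N+:9]=[N-:7].C[C:1](C=O)=[CH2:6]`

On seeing the two structures, the forecaster thought of a dipolar addition of the azide across the carbon-carbon double bond that would close a ring of five atoms. The forecaster reasoned that the aldehyde group should draw density out of the double bond and that the methylene end C6 should be the more electrophilic carbon. It mistook the terminal nitrogen N7 for the more nucleophilic end of the azide, which is in fact the substituted nitrogen N8, and on that mistaken premise the contact between N7 and C6 was expected to be the tighter one at the saddle point. For the other contact the forecaster argued that C1 carries both the methyl and the aldehyde group and that N8 carries the trimethylsilyl group, so this distance was expected to stay long. The forecaster assumed that azide additions ask for considerable activation and that making a quaternary carbon should add to the cost. The forecaster judged that the ring closure should release energy, and from this the transition state was expected to be early.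

The structures themselves fix the bookkeeping. The whole step is `C[Si](C)(C)[N:8]=[N+:9]=[N-:7].C[C:1](C=O)=[CH2:6]>>C[Si](C)(C)[N:8]1[N:9]=[N:7][CH2:6][C@:1]1(C)C=O`, and partner A is `C[Si](C)(C)[N:8]=[N+:9]=[N-:7]`, which bears N7, N8 and N9, and partner B is `[CH2:6]=[C:1](C)C=O`, which bears C1 and C6. Two bonds form, N8-C1 and N7-C6. In the product the carbon-carbon double bond of partner B is drawn as a single bond, as is the N8-N9 double bond of partner A, and C1 has become a stereocentre bearing the methyl group, the aldehyde group, C6 and N8. The reacting atoms are N8, N9, N7, C6 and C1, which make up a ring of five atoms at the transition state, and there the aldehyde carbonyl group is s-trans to the reacting C1-C6 double bond.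

The geometry of the saddle point comes next. The optimised structure has a single imaginary frequency of 455i cm-1, and along the path the bonds change in one stage. On the side of the silylated nitrogen the calculation finds N8-C1 measuring 2.16 Å at the transition state, against N8-C1 measuring 1.48 Å at the product end of the path. On that distance, the blind forecast of 2.60 Å for N8-C1 at the transition state came out 0.44 Å too long. At the methylene end the optimised saddle point shows N7-C6 measuring 1.96 Å, and the same contact ends as N7-C6 measuring 1.48 Å at the product end of the path. The blind forecast of 2.10 Å for N7-C6 at the transition state came out 0.14 Å too long, which counts as a hit. The motion along the imaginary mode is divided between the two contacts: N7-C6 makes up 71% of the stretching of the two forming bonds in the imaginary mode.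

What each molecule pays to reach this geometry is an energy question, and a convention is needed: unless something else is named, an energy here is an electronic energy at ωB97M-V/def2-TZVP on geometries from B3LYP-D3(BJ)/def2-SVP in the gas phase, and a barrier is counted from the complex of the two partners. Bending the azide and pyramidalising the alkene carbons both cost energy, and the electronic distortion energy of partner B at B3LYP-D3(BJ)/def2-SVP in the gas phase, 9.8 kcal/mol, is smaller than that of partner A, 27.1 kcal/mol. Set against these costs, the calculation gives an electronic interaction energy of -23.8 kcal/mol between the two distorted partners at the transition state at B3LYP-D3(BJ)/def2-SVP in the gas phase. The charge passed between the molecules is given by a population analysis; by bond order is meant the Wiberg bond order in the IAO basis, by charge the IAO charge, at B3LYP-D3(BJ)/def2-SVP. The analysis leaves a net charge of 0.01 e on partner A at the transition state.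

The height of the barrier depends on the functional and the basis. With the geometries kept fixed, on the geometries optimised at B3LYP-D3(BJ)/def2-SVP, the saddle point's and those of the minima on both sides, the barrier in electronic energy above the complex of the two partners in the gas phase comes to 22.3 kcal/mol at B3LYP-D3(BJ)/def2-SVP, 24.7 kcal/mol at B3LYP-D3(BJ)/def2-TZVP, 20.9 kcal/mol at PBE0-D3(BJ)/def2-SVP, 27.7 kcal/mol at ωB97X-D/def2-TZVP and 26.0 kcal/mol at ωB97M-V/def2-TZVP. As to the height, the blind forecast of 22.0 kcal/mol for the barrier in electronic energy above the complex of the two partners at ωB97M-V/def2-TZVP//B3LYP-D3(BJ)/def2-SVP in the gas phase came out 4.0 kcal/mol too low. Beyond the saddle point the path ends at the triazoline, with a reaction energy in electronic energy between the minima at the two ends of the path at ωB97M-V/def2-TZVP//B3LYP-D3(BJ)/def2-SVP in the gas phase that comes to -15.3 kcal/mol.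

How far the bonding has come at the saddle point can be read from the bond orders. For the bond to the quaternary carbon, N8-C1 has covered 33% of the way to its product bond order at the transition state. For the bond to the methylene carbon, N7-C6 has covered 49% of the way to its product bond order. Over both, on average the two forming bonds stand at 41% of their change in bond order. The bonds inside the two molecules have responded as well: the computed structure has C1-C6 with a bond order of 1.40 and N8-N9 with a bond order of 1.49. Regarding the position of the saddle point on the path, the blind forecast that the transition state would be early does not hold: this is a central transition state.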